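In `O=c1o[cH:4][cH:6][cH:3][c:7]1F.CS[C:2]#[C:9]C>>CS[C:2]1=[C:9](C)[C@:7]2(F)C(=O)O[C@H:4]1[CH:6]=[CH:3]2`, two bonds have to be made: C7-C9 and C4-C2. No bond is drawn as breaking. In the drawn ring, C7-C3 and C6-C4 drop to single bonds and C3-C6 rises to a double bond, while the triple bond C9-C2 drops to a double bond.

The step drawn here, read from left to right, is a Diels-Alder reaction of a 2-pyrone with an alkyne.

How high is the barrier of this step, and how many numbers can carry that name for one saddle point? The convention comes first: barriers are counted from the separated molecules; unless something else is named they are given in electronic energy, in the gas phase, at ωB97M-V/def2-TZVP//B3LYP-D3(BJ)/def2-SVP. On that footing the calculation gives a barrier in electronic energy above the separated molecules at ωB97M-V/def2-TZVP//B3LYP-D3(BJ)/def2-SVP in the gas phase that comes to 19.3 kcal/mol.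

What becomes of this figure as the bare electronic energy receives its corrections, one kind at a time? Zero-point energy is the vibrational energy that a molecule retains even in its ground state. Adding this term gives a barrier in electronic energy with zero-point energy above the separated molecules at ωB97M-V/def2-TZVP//B3LYP-D3(BJ)/def2-SVP in the gas phase that comes to 20.2 kcal/mol. Enthalpy comes next, with a barrier in enthalpy above the separated molecules at ωB97M-V/def2-TZVP//B3LYP-D3(BJ)/def2-SVP in the gas phase that comes to 19.5 kcal/mol.

What does free energy make of the same saddle point? The harmonic treatment gives a barrier in free energy (harmonic, 1 atm) above the separated molecules at ωB97M-V/def2-TZVP//B3LYP-D3(BJ)/def2-SVP in the gas phase that comes to 34.6 kcal/mol. Treating the low modes after Grimme brings a barrier in free energy (low modes after Grimme, 1 atm) above the separated molecules at ωB97M-V/def2-TZVP//B3LYP-D3(BJ)/def2-SVP in the gas phase that comes to 34.5 kcal/mol.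

And the standard state? The harmonic treatment now brings a barrier in free energy (harmonic, 1 M) above the separated molecules at ωB97M-V/def2-TZVP//B3LYP-D3(BJ)/def2-SVP in the gas phase that comes to 32.7 kcal/mol. The low modes after Grimme bring a barrier in free energy (low modes after Grimme, 1 M) above the separated molecules at ωB97M-V/def2-TZVP//B3LYP-D3(BJ)/def2-SVP in the gas phase that comes to 32.6 kcal/mol.

From where does the count begin? So far it has begun at the separated molecules. The two partners also form a complex, and that complex is a second starting point. From it the calculation yields a barrier in electronic energy above the complex of the two partners at ωB97M-V/def2-TZVP//B3LYP-D3(BJ)/def2-SVP in the gas phase that comes to 25.7 kcal/mol. Free energy with the low modes after Grimme comes out from that complex as a barrier in free energy (low modes after Grimme, 1 atm) above the complex of the two partners at ωB97M-V/def2-TZVP//B3LYP-D3(BJ)/def2-SVP in the gas phase that comes to 27.4 kcal/mol.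

How far apart do the two zeros lie? Counted from the complex of the two partners the barrier in electronic energy at B3LYP-D3(BJ)/def2-SVP in the gas phase is 8.9 kcal/mol higher than counted from the separated molecules. The depth of the complex is no sharp number here: in a double-zeta basis close partners borrow each other's basis functions, and that lowers both the complex and the transition state by a few kcal/mol against the separated molecules.

Where does the step lead? It ends at `CSC1=C(C)[C@@]2(F)C=C[C@@H]1OC2=O`. The step has a reaction energy of -28.5 kcal/mol in electronic energy between the minima at the two ends of the path at B3LYP-D3(BJ)/def2-SVP in the gas phase. The path has a reaction energy of -33.4 kcal/mol in electronic energy between the minima at the two ends of the path at ωB97M-V/def2-TZVP//B3LYP-D3(BJ)/def2-SVP in the gas phase.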